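The bonds to be made and broken can be read from `CC[S:9]([CH2:5][CH3:1])=[N:8]C(=O)c1ccccc1F>>[CH2:1]=[CH2:5].CC[S:9][NH:8]C(=O)c1ccccc1F`: H1-N8 forms, H1-C1 breaks and C5-S9 breaks. The step drawn here, read from left to right, is a syn elimination of a sulfilimine over five centres, the nitrogen taking the beta hydrogen, giving an alkene and a sulfenamide. The reactant, `CC[S:9]([CH2:5][CH3:1])=[N:8]C(=O)c1ccccc1F`, is built around the sulfur atom S9, which carries two ethyl groups and the nitrogen N8, the sulfur-nitrogen link being drawn as a double bond. Neither atom bears a formal charge as drawn. One of the two ethyl groups takes part in the bond changes. In that group C5 is the methylene carbon bound to S9, and C1 is the terminal methyl carbon, bearing H1 and two further hydrogens. The atoms H1, C1, C5, S9 and N8 form a chain in the drawing, with H1 at one end and N8 at the other. N8 has two neighbours in the reactant, S9 and a carbonyl carbon, and bears no hydrogen. The carbonyl carbon is attached to a benzene ring, and the ring carbon next to that attachment point bears a fluorine atom. Two molecules emerge from the step. C1-C5 rises to a double bond, giving ethene, `[CH2:1]=[CH2:5]`, with two hydrogens on each of C1 and C5. In the other product, `CC[S:9][NH:8]C(=O)c1ccccc1F`, S9 has two neighbours, an ethyl group and N8, joined to N8 by a single bond, and N8 now bears the former H1 beside the acyl group.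

Gas phase, electronic energies, barriers from the reactant at its lowest located minimum; the geometries come from B3LYP-D3(BJ)/def2-SVP. At M06-2X/def2-TZVP this step's barrier is 34.2 kcal/mol, at ωB97M-V/def2-TZVP 35.5 kcal/mol: a move by +1.3 kcal/mol. The class's own record, 95 steps computed alike: a median move of +1.2 kcal/mol, eight of ten from +0.8 kcal/mol to +1.6 kcal/mol: this step lies inside that span. The ωB97M-V/def2-TZVP barrier of a next step computed alike is estimated from its M06-2X/def2-TZVP barrier by adding the class's median, and 0.4 kcal/mol is the allowance: for eight of ten or more of the counted steps the allowance was enough. This step's own barriers, 34.2 kcal/mol at M06-2X/def2-TZVP and 35.5 kcal/mol at ωB97M-V/def2-TZVP, differ by 1.3 kcal/mol; the class's median added gives a sum of 35.4 kcal/mol, 0.1 kcal/mol away: within the allowance. This step is itself among the 95 steps counted.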